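In `O=[C:6]1[CH:3]=[C:1](C(F)(F)F)[C@H:9]1Oc1ccccc1>>O=[C:6]=[CH:3]/[C:1](C(F)(F)F)=[CH:9]\Oc1ccccc1`, a trifluoromethyl group stands on C1 and a phenoxy group on C9, and these two ring carbons are bonded to each other. The step drawn here, read from left to right, is an electrocyclic ring opening of a cyclobutenone to a vinylketene.

The reactant contains a four-membered ring made up of C6, C3, C1 and C9. C6 is the carbonyl carbon, with its oxygen outside the ring and single bonds to C3 and C9. C3 carries one hydrogen and is joined to C1 by the carbon-carbon double bond of the ring. C1 bears no hydrogen; its remaining bond goes to the carbon of the trifluoromethyl group. C9 is the saturated ring carbon: it carries one hydrogen and the oxygen of the phenoxy group, and with C1 and C6 as its other two neighbours it is a stereocentre of defined configuration as drawn. Across the ring, C3 and C9 are not bonded to each other, and neither are C1 and C6. The carbon-oxygen double bond at C6 is drawn the same on both sides, and the phenyl ring and the three carbon-fluorine bonds stand outside the bond changes.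

The ring opens as C6-C9 breaks. C6-C3 rises to a double bond, C1-C9 rises to a double bond, and C3-C1 drops to a single bond. The product is an open chain: C6 is now a ketene carbon, doubly bonded to both its oxygen and C3, and C9 is an alkene carbon bearing its hydrogen and the phenoxy group.

Barriers from the reactant at its lowest located minimum, in electronic energy, in the gas phase, on geometries optimised at B3LYP-D3(BJ)/def2-SVP. This step's barrier is 34.5 kcal/mol at M06-2X/def2-TZVP and 35.3 kcal/mol at ωB97M-V/def2-TZVP: it moves by +0.8 kcal/mol. For that change the class's median is +0.8 kcal/mol over 578 steps computed alike; eight of ten lie between +0.4 kcal/mol and +1.2 kcal/mol; this step lies inside that span. What to allow for on a next step of this class computed alike: 0.4 kcal/mol around the barrier at M06-2X/def2-TZVP with the class's median added, as in eight of ten or more of these steps. Held against this step: the sum, 35.3 kcal/mol, lies 0.0 kcal/mol from the barrier at ωB97M-V/def2-TZVP, 35.3 kcal/mol: inside the allowance.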